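Bonds to settle in `C=[C:7]1[O:3][C:8](=O)[C@@:1]1(C)c1ccccn1>>C=[C:7]=[C:1](C)c1ccccn1.O=[C:8]=[O:3]`: C1-C8 and O3-C7 break, and the drawing has none that forms. The step drawn here, read from left to right, is a loss of carbon dioxide from a 4-alkylidene beta-lactone to an allene. The reactant `C=[C:7]1[O:3][C:8](=O)[C@@:1]1(C)c1ccccn1` has a four-membered ring made of C1, C7, O3 and C8. C8 is the lactone carbonyl carbon: it is bonded to O3 in the ring and carries an exocyclic oxygen by a double bond. C7 is bonded to O3 and C1 and carries an exocyclic methylene group by a double bond. C1 is the drawn stereocentre; beyond its ring bonds to C7 and C8, it bears a methyl group and a pyridine ring, attached through the carbon next to the ring nitrogen. On the allene side, C1-C7 rises to a double bond, which gives `C=[C:7]=[C:1](C)c1ccccn1`, with C7 as the central carbon between the methylene carbon and C1. The allene has no stereo mark at C1. On the other side, C8-O3 rises to a double bond, and C8 leaves with both its oxygens as `O=C=O`. Every barrier is taken from the reactant at its lowest located minimum; nothing was optimised in a solvent model: the gas-phase geometries are kept, and the energy in such a model is computed on them as they are; one level serves throughout, B3LYP-D3(BJ)/def2-SVP, and the energies are electronic. This step's barrier stands at 47.6 kcal/mol in the gas phase and at 45.8 kcal/mol in a conductor-like polarizable continuum model of toluene; that makes a shift of -1.8 kcal/mol. Among the steps counted for the class, 60 in all, eight of ten shifts lie from -1.9 kcal/mol to -0.2 kcal/mol, around a median of -1.1 kcal/mol; this step belongs to those counted and lies within that span. With a further step of the class in view, to get the barrier in the conductor-like model of toluene, take 1.1 kcal/mol off the one in the gas phase; the margin that goes with the estimate is 0.9 kcal/mol, the span's greatest distance from the median; the margin speaks of the shift alone and leaves open whether the continuum model is right; with 0.9 kcal/mol of margin on 1.1 kcal/mol, eight cases of ten share the sign of the shift, while its size runs from -1.9 kcal/mol to -0.2 kcal/mol. Carried out on this step, the rule gives 47.6 kcal/mol less 1.1 kcal/mol, that is 46.5 kcal/mol, and the calculation in the conductor-like model of toluene has 45.8 kcal/mol, so that 0.7 kcal/mol lies between the two, inside the margin; without the 1.1 kcal/mol of the rule the gap is 1.8 kcal/mol.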